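Which bonds have to be made and broken in `O=[C:4]=[CH2:7].O=[C:9]=[CH:6]Cl>>O=[C:4]1[CH2:7][C:9](=O)[C@@H:6]1Cl`?

The step drawn here, read from left to right, is a [2+2] cycloaddition of two ketenes to a cyclobutane-1,3-dione.

Let us take it bond by bond. Two bonds have to be made, C7-C9 and C4-C6, and both are drawn as carbon-carbon single bonds. Each reactant is a ketene: an oxygen doubly bonded to a carbon that is itself doubly bonded to a second carbon. Each new bond joins the central carbon of one ketene to the end carbon of the other. In `[CH2:7]=[C:4]=O`, C4 is the central carbon and C7 the end carbon; in `O=[C:9]=[CH:6]Cl`, C9 is the central carbon and C6 the end carbon. C7 carries two hydrogens, while C6 carries one hydrogen and the chlorine. What gives way is one carbon-carbon double bond in each ketene: C7-C4 drops to a single bond, and C6-C9 drops to a single bond. The product `O=[C:4]1[CH2:7][C:9](=O)[CH:6]1Cl` is one molecule with a four-membered carbon ring, in which C4 stands opposite C9, and C6 opposite C7.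

Geometries, harmonic frequencies and energies are all computed at B3LYP-D3(BJ)/def2-SVP in the gas phase; the class is one in which two molecules become one; the two reaction energies told here are taken between the separate, relaxed molecules of the two sides, as the product side's energy less the reactant side's; 298.15 K, every species an ideal gas at 1 atm. This step's reaction energy is -29.1 kcal/mol in electronic energy and -13.5 kcal/mol in free energy: a correction of +15.6 kcal/mol. The entropy term alone comes to +12.8 kcal/mol: the product is one molecule where two moved and turned freely, and that motion is now vibration; beside the entropy term stands +2.8 kcal/mol of zero-point energy and thermal enthalpy. Class aside, over 22,021 computed steps in which two molecules become one, none larger than 28 non-hydrogen atoms, the middle one of the corrections is +18.1 kcal/mol; four in five stay between +16.1 kcal/mol and +19.7 kcal/mol; without a class to go by, the estimate is the electronic reaction energy plus 18.1 kcal/mol, give or take 2.0 kcal/mol. That margin comes from the classes counted, most of them cycloadditions, and does not hold for every class: many steps that join two molecules add only about 15 kcal/mol. Among 52 counted steps of this class the median correction is +16.6 kcal/mol; +15.8 kcal/mol to +17.3 kcal/mol holds four in five; this step lies under that range. With the class known, add 16.6 kcal/mol to a further step's electronic reaction energy to get the one in free energy, with a margin of 0.8 kcal/mol, as far as that range reaches from the median; neither margin says how accurate a reaction energy is at this level: each measures the spread of the correction. Here the rule by the count of molecules yields -11.0 kcal/mol and the calculation -13.5 kcal/mol: a gap of 2.5 kcal/mol, outside that rule's margin of 2.0 kcal/mol. The class's rule yields -29.1 kcal/mol plus 16.6 kcal/mol, that is -12.5 kcal/mol, and leaves 1.0 kcal/mol to the computed -13.5 kcal/mol: outside the class's margin of 0.8 kcal/mol; here the class's rule comes nearer.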